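Start with what sits around the reacting carbons. In the formyl member, `[H]/N=[C:7](\[CH:8]=O)[C:9](C=O)=[CH2:1]`, the imine carbon C7 bears an aldehyde group whose carbon is C8, and C7 is joined to C9, which carries a terminal methylene, C1. All four members share this frame. The four reacting atoms C7, C8, C1 and C9 form a ring of four atoms at the transition state. C8-C1 forms and C7-C8 breaks, so the aldehyde group moves from one end of the three-carbon chain to the other. As drawn, C9-C1 drops to a single bond and C7-C9 rises to a double bond, which leaves a cumulated carbon-nitrogen unit at C7, as in `N=C=C(C=O)CC=O`.

What differs is the group on C9, the middle carbon of the chain, bonded directly to both C7 and C1. The formyl member puts a second aldehyde there. The aminomethyl member, `[H]/N=[C:7](\[CH:8]=O)[C:9](=[CH2:1])CN`, and the methyl member, `[H]/N=[C:7](\[CH:8]=O)[C:9](=[CH2:1])C`, both attach a saturated carbon to C9. The amino member, `[H]/N=C(\C=O)C(=C)N`, attaches a nitrogen directly.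

The forecaster pictured C1 as the attacking carbon and the aldehyde carbon C8 as its target. It reasoned that the group on C9 would count by how much electron density it could feed toward C1. The amino group was expected to be the strongest donor and to give the easiest shift. The forecaster thought that the aminomethyl group would donate weakly, and, mistakenly, that its nitrogen lone pair might assist at the carbonyl oxygen (that electron-rich atom can accept a hydrogen bond, but not a lone pair), so it should come next. Methyl was expected to come close behind it. The forecaster argued that the formyl group would pull density away from C1 and compete with the migrating group, so its shift should be the hardest.

A word on conventions for what comes next: energies are given in electronic energy at ωB97M-V/def2-TZVP//B3LYP-D3(BJ)/def2-SVP in the gas phase, unless something else is named, and a barrier is counted from the minimum at the reactant end of the path. On the ranking of the four, the blind forecast that the barriers would rise in the order the amino member, the aminomethyl member, the methyl member and the formyl member holds as far as the calculation tells them apart: in rising order of the barrier in electronic energy above the minimum at the reactant end of the path at ωB97M-V/def2-TZVP//B3LYP-D3(BJ)/def2-SVP in the gas phase: the amino member, 57.8 kcal/mol; the aminomethyl member, 62.6 kcal/mol, and the methyl member, 62.7 kcal/mol, about the same; the formyl member, 72.9 kcal/mol. Across the set the calculation finds a range of 15.1 kcal/mol between the lowest and the highest value of the barrier in electronic energy above the minimum at the reactant end of the path at ωB97M-V/def2-TZVP//B3LYP-D3(BJ)/def2-SVP in the gas phase in the series.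

Does the reaction energy go along with the barrier here? The four values come out in rising order of the reaction energy in electronic energy between the minima at the two ends of the path at ωB97M-V/def2-TZVP//B3LYP-D3(BJ)/def2-SVP in the gas phase: the formyl member, 1.4 kcal/mol; the aminomethyl member, 3.9 kcal/mol, and the methyl member, 4.3 kcal/mol, about the same; the amino member, 12.5 kcal/mol.

Among the four members, in every pair that differs in both, the lower barrier in electronic energy above the minimum at the reactant end of the path at ωB97M-V/def2-TZVP//B3LYP-D3(BJ)/def2-SVP in the gas phase goes with the higher reaction energy between the minima at the two ends of the path.

Now the two bonds of the migrating group at the saddle point. For these, bond orders are Wiberg bond orders in the IAO basis, at B3LYP-D3(BJ)/def2-SVP. For the breaking bond the shares are, in rising order of the share of its change in bond order that C7-C8 has made at the transition state: the amino member, 40%; the methyl member, 52%, and the aminomethyl member, 56%, about the same; the formyl member, 63%. On the forming side, C8-C1 stands at 66% of its change in bond order at the transition state of the amino member, and C8-C1 stands at 42% of its change in bond order at the transition state of the formyl member. Within single members, at the transition state of the amino member, C8-C1 is further along than C7-C8, while C7-C8 is further along than C8-C1 at the transition state of the formyl member. How far has the breaking bond come where the barrier differs?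

Among the four members, in every pair that differs in both, the lower barrier in electronic energy above the minimum at the reactant end of the path at ωB97M-V/def2-TZVP//B3LYP-D3(BJ)/def2-SVP in the gas phase goes with the smaller share of its change in bond order that C7-C8 has made at the transition state.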